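In `CC(C)(C)OC(=O)[C:6]([CH2:8][O:9][CH:5]=[CH2:4])=[CH2:1]>>CC(C)(C)OC(=O)[C:6](=[CH2:8])[CH2:1][CH2:4][CH:5]=[O:9]`, the tert-butyl ester group sits on C6, and it stays there on both sides of the arrow. C6 also carries C8 and, by a double bond, the methylene end C1. C8 is a methylene carbon bonded to the ether oxygen O9, and O9 carries the vinyl group made up of C5 and C4, with C4 as its methylene end. The two methylene ends, C1 and C4, are the atoms that meet in the product, where C5 has become an aldehyde carbon. The step drawn here, read from left to right, is a Claisen-type [3,3]-sigmatropic rearrangement of an allyl vinyl or allyl aryl ether, sulfide or amine.

Reading the two sides against each other, C4-C1 forms and O9-C8 breaks. C5-O9 rises to a double bond and C8-C6 rises to a double bond, while C4-C5 drops to a single bond and C6-C1 drops to a single bond. The calculation locates the saddle point between these structures at B3LYP-D3(BJ)/def2-SVP in gas phase, and there the reacting atoms form a ring of six atoms, in a chair shape. The saddle point and the minima on both sides were optimised at that level, and every other level here is a single point on those structures. How high is the barrier of this step, what is its reaction energy, and how far do the two numbers differ from level to level?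

The level is B3LYP-D3(BJ)/def2-SVP in the gas phase, the energies are given in electronic energy and a barrier is counted from the reactant at its lowest located minimum, unless something else is named. The optimised structures themselves come with a barrier of 26.0 kcal/mol in electronic energy above the reactant at its lowest located minimum at B3LYP-D3(BJ)/def2-SVP in the gas phase. The step as a whole has a reaction energy that comes to -17.9 kcal/mol in electronic energy between the reactant and the product, each at its lowest located minimum at B3LYP-D3(BJ)/def2-SVP in the gas phase.

The single points can now be taken one functional after another, and within one functional one basis set after another. The opening single point yields a barrier of 29.5 kcal/mol in electronic energy above the reactant at its lowest located minimum at M06-2X/6-31G(d)//B3LYP-D3(BJ)/def2-SVP in the gas phase, along with a reaction energy that comes to -17.4 kcal/mol in electronic energy between the reactant and the product, each at its lowest located minimum at M06-2X/6-31G(d)//B3LYP-D3(BJ)/def2-SVP in the gas phase. Going from B3LYP-D3(BJ)/def2-SVP to M06-2X/6-31G(d)//B3LYP-D3(BJ)/def2-SVP, in electronic energy in the gas phase, raises the barrier, counted from the reactant at its lowest located minimum, by 3.5 kcal/mol. The same functional with a second basis set yields a barrier of 29.8 kcal/mol in electronic energy above the reactant at its lowest located minimum at M06-2X/6-311+G(d,p)//B3LYP-D3(BJ)/def2-SVP in the gas phase, along with a reaction energy that comes to -17.0 kcal/mol in electronic energy between the reactant and the product, each at its lowest located minimum at M06-2X/6-311+G(d,p)//B3LYP-D3(BJ)/def2-SVP in the gas phase. Going from B3LYP-D3(BJ)/def2-SVP to M06-2X/6-311+G(d,p)//B3LYP-D3(BJ)/def2-SVP, in electronic energy in the gas phase, raises the barrier, counted from the reactant at its lowest located minimum, by 3.8 kcal/mol. A different functional comes next, with a barrier of 26.3 kcal/mol in electronic energy above the reactant at its lowest located minimum at PBE0-D3(BJ)/def2-TZVP//B3LYP-D3(BJ)/def2-SVP in the gas phase and a reaction energy that comes to -18.1 kcal/mol in electronic energy between the reactant and the product, each at its lowest located minimum at PBE0-D3(BJ)/def2-TZVP//B3LYP-D3(BJ)/def2-SVP in the gas phase. Going from B3LYP-D3(BJ)/def2-SVP to PBE0-D3(BJ)/def2-TZVP//B3LYP-D3(BJ)/def2-SVP, in electronic energy in the gas phase, moves the barrier, counted from the reactant at its lowest located minimum, by 0.3 kcal/mol: the two values count as about the same. The final single point brings a barrier of 29.6 kcal/mol in electronic energy above the reactant at its lowest located minimum at ωB97M-V/def2-TZVP//B3LYP-D3(BJ)/def2-SVP in the gas phase and a reaction energy that comes to -18.1 kcal/mol in electronic energy between the reactant and the product, each at its lowest located minimum at ωB97M-V/def2-TZVP//B3LYP-D3(BJ)/def2-SVP in the gas phase. Going from B3LYP-D3(BJ)/def2-SVP to ωB97M-V/def2-TZVP//B3LYP-D3(BJ)/def2-SVP, in electronic energy in the gas phase, raises the barrier, counted from the reactant at its lowest located minimum, by 3.6 kcal/mol.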